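The forecaster looked at `[CH2:9]=[NH+:3][CH2-:6].CC(=O)N[C:1](C)=[CH2:7]>>CC(=O)N[C@:1]1(C)[CH2:6][NH:3][CH2:9][CH2:7]1`. The forecaster judged the unit C9, N3, C6 to be a high-lying and very reactive dipole. The step drawn here, read from left to right, is a 1,3-dipolar cycloaddition of an azomethine ylide to an alkene. To fix the names, partner A is `[CH2:9]=[NH+:3][CH2-:6]`, which bears N3, C6 and C9, and partner B is `[CH2:7]=[C:1](C)NC(C)=O`, which bears C1 and C7.

The forecaster reasoned that the acetamido nitrogen and the methyl on C1 would act as donors and would leave the alkene electron-rich as well. It judged this a mismatched pairing in orbital terms. The forecaster expected the mismatch to raise the barrier, and it expected the reactivity of the ylide to keep that rise in check.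

The forecaster expected the two forming bonds to be clearly unequal. It reasoned that C7 would be the exposed end of the alkene and that C1 would be hampered as a future quaternary center. To the forecaster this meant that C9-C7 should be the advanced bond, while C6-C1 should be the lagging one. The forecaster reasoned that a reactive ylide and a strongly exothermic reaction would place the transition state early on the path.

What has to be known before any of this can be tested? A convention comes first: unless the sentence names something else, read every energy as electronic energy at M06-2X/def2-TZVP on geometries from B3LYP-D3(BJ)/def2-SVP in the gas phase and every barrier as measured from the complex of the two partners. This step's numbers are for its endo transition state. Endo and exo go by the alkene's methyl group here, and not by its amide group.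

Which pair of frontier orbitals lies nearest in energy? The gap from the HOMO of partner B to the LUMO of partner A at B3LYP-D3(BJ)/def2-SVP, 6.2 eV, is larger than the gap from the HOMO of partner A to the LUMO of partner B at B3LYP-D3(BJ)/def2-SVP, 4.2 eV.

Is there a true saddle point to measure up to? The optimised structure has a single imaginary frequency of 298i cm-1. How high does it stand? The calculation arrives at a 9.5 kcal/mol barrier at M06-2X/def2-TZVP//B3LYP-D3(BJ)/def2-SVP in the gas phase, in electronic energy, above the complex of the two partners. The blind forecast of 12.0 kcal/mol for the barrier in electronic energy above the complex of the two partners at M06-2X/def2-TZVP//B3LYP-D3(BJ)/def2-SVP in the gas phase was 2.5 kcal/mol too high.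

And what lies at the far end of the path? Next comes a reaction energy of -59.5 kcal/mol at M06-2X/def2-TZVP//B3LYP-D3(BJ)/def2-SVP in the gas phase, in electronic energy, between the minima at the two ends of the path.

Now the geometry, where two gaps have to close. How wide is each of them at the saddle point? One comes out as a C9-C7 distance of 2.48 Å at the transition state. The forecast of 2.20 Å for C9-C7 was 0.28 Å too short. The other comes out as a C6-C1 distance of 2.49 Å. The forecast of 2.48 Å for C6-C1 was 0.01 Å too short, which counts as a hit. Where do these two distances end up? The path finishes with a C9-C7 distance of 1.55 Å at the product end of the path and a C6-C1 distance of 1.55 Å.

A distance is one measure, and the sceptic asks for a second one: how much bonding is there at the saddle point? That needs a definition, and here the bond orders are of Wiberg's kind, in the IAO basis and the charges are IAO charges, at B3LYP-D3(BJ)/def2-SVP. The new links stand as C9-C7 with a bond order of 0.26 at the transition state and C6-C1 with a bond order of 0.23. Other bonds carry the opposite side of the account: C9-N3 with a bond order of 1.33, C7-C1 with a bond order of 1.61 and N3-C6 with a bond order of 1.36.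

How do those values compare with the whole journey from one end of the path to the other? Here C9-C7 has made 26% of its change in bond order, and C6-C1 has made 24% of its change in bond order. On average the two forming bonds stand at 25% of their change in bond order. The optimised structure has a synchronicity of 0.95 at the transition state. C9-C7 and C6-C1 are about equally far along at the transition state. The two forming bonds are thus more nearly equal than the forecaster expected.

One question remains open. As to where the transition state stands on the path, the blind forecast that the transition state would be early holds: the transition state is early.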